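`CC(C)(C)[C:3]#[N+:8][N-:9]/[C:6](C1CC1)=[N:7]/C`

The open-chain reactant carries three substituents, and each sits on or beside an atom that the step changes. A tert-butyl group stands on C3, the carbon at one end of the triple bond to N8. A methyl group stands on N7, the imine nitrogen at the other end of the chain. A cyclopropyl group stands on C6, the carbon between N7 and N9. N8 bears a formal positive charge and N9 a formal negative charge, and the product carries no formal charges. The step as drawn is `CC(C)(C)[C:3]#[N+:8][N-:9]/[C:6](C1CC1)=[N:7]/C>>CC(C)(C)[c:3]1[n:7](C)[c:6](C2CC2)[n:9][n:8]1`.

The step drawn here, read from left to right, is a ring closure of an N-imidoyl nitrile imine to a 4H-1,2,4-triazole.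

One new bond is drawn, C3-N7, and it joins the two ends of the chain. The triazole of the product is a five-membered ring. In a Kekulé drawing of that ring, N9-C6 rises to a double bond and C6-N7 drops to a single bond, while the triple bond C3-N8 becomes a double bond.

How high is the saddle point on the way to this ring? What happens to that number when the energies of the same structures are evaluated by other methods? And where does the path end?

Here the level is ωB97M-V/def2-TZVP//B3LYP-D3(BJ)/def2-SVP in the gas phase, energies are told in electronic energy and a barrier is measured from the reactant at its lowest located minimum, save where something else is named. For this step, the calculation arrives at a 2.4 kcal/mol barrier in electronic energy above the reactant at its lowest located minimum at ωB97M-V/def2-TZVP//B3LYP-D3(BJ)/def2-SVP in the gas phase.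

That figure is one of several for the same saddle point. The structures stay fixed in the comparison that comes next, and on the geometries optimised at B3LYP-D3(BJ)/def2-SVP, the saddle point's and those of the minima on both sides, the barrier in electronic energy above the reactant at its lowest located minimum in the gas phase comes to 3.7 kcal/mol at B3LYP-D3(BJ)/def2-SVP, 3.7 kcal/mol at B3LYP-D3(BJ)/def2-TZVP, 3.8 kcal/mol at M06-2X/6-311+G(d,p), 4.3 kcal/mol at M06-2X/def2-TZVP and 2.4 kcal/mol at ωB97M-V/def2-TZVP. Each of these values can then be set beside the value from the level on which the structures were optimised. One comparison stays with the same functional: set against B3LYP-D3(BJ)/def2-SVP, B3LYP-D3(BJ)/def2-TZVP//B3LYP-D3(BJ)/def2-SVP moves the barrier, counted from the reactant at its lowest located minimum, by 0.0 kcal/mol: the two values count as about the same; both barriers are in electronic energy in the gas phase. The next changes the functional: set against B3LYP-D3(BJ)/def2-SVP, M06-2X/6-311+G(d,p)//B3LYP-D3(BJ)/def2-SVP moves the barrier, counted from the reactant at its lowest located minimum, by 0.1 kcal/mol: the two values count as about the same; both barriers are in electronic energy in the gas phase. The third uses that functional with another basis set: set against B3LYP-D3(BJ)/def2-SVP, M06-2X/def2-TZVP//B3LYP-D3(BJ)/def2-SVP moves the barrier, counted from the reactant at its lowest located minimum, by 0.6 kcal/mol: the two values count as about the same; both barriers are in electronic energy in the gas phase.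

The path ends at the triazole `Cn1c(C2CC2)nnc1C(C)(C)C`. The step has a reaction energy of -54.3 kcal/mol in electronic energy between the minima at the two ends of the path at B3LYP-D3(BJ)/def2-SVP in the gas phase. It also has a reaction energy of -61.6 kcal/mol in electronic energy between the minima at the two ends of the path at ωB97M-V/def2-TZVP//B3LYP-D3(BJ)/def2-SVP in the gas phase.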